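Let us start with what the drawing itself tells us. The reactant is `C=[C:2](N)[CH2:3][CH:1](N)[CH:4](C)[OH:9]`. C4 carries a methyl group and the hydroxyl group, whose oxygen is O9 and whose hydrogen is H9. Next to it sits C1, which bears an amino group. C1 is joined to the methylene carbon C3, and C3 is joined to C2, a carbon that has its own amino group and a terminal methylene double bond. The products are `CC=O` and two molecules of `C=CN`.

Now the bookkeeping. C2-H9 forms. O9-H9 breaks, C4-C1 breaks and C3-C2 breaks. C4-O9 rises to a double bond, and C1-C3 rises to a double bond. The atoms H9, O9, C4, C1, C3 and C2 close a ring of six at the transition state.

What would one say with only the drawing in hand? The forecaster reasoned that six electrons circulate around this ring, so the path should run through one cyclic saddle point in one stage. It reasoned that the amino group on C1 would support C1 as C4-C1 stretches, and that the oxygen giving up its hydrogen would push on the same bond. The forecaster thought that C2 would have little appetite for the incoming hydrogen, so C4-C1 should change before C2-H9. It expected the breaking of three bonds in one stroke to cost a good deal, and it expected the amino groups and the new carbonyl to trim that cost. The saddle point should, in the forecaster's view, be central.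

Now we walk along the computed path, and we fix our conventions beforehand. For the energies, what follows is electronic energy at B3LYP-D3(BJ)/def2-SVP in the gas phase wherever nothing else is named, with each barrier counted from the minimum at the reactant end of the path. For the bonds, by bond order is meant the Wiberg bond order in the IAO basis.

We stop at a point on the way up and look at the four bonds of the ring that form or break, above all at where H9 stands between O9 and C2. There, 24% into the stretch of the path in which the bonds change, the electronic energy at B3LYP-D3(BJ)/def2-SVP in the gas phase stands at 55.5 kcal/mol above the minimum at the reactant end of the path; C2-H9 is 1.65 Å long (bond order 0.13), O9-H9 is 0.99 Å long (0.74), C4-C1 is 1.67 Å long (0.90), C3-C2 is 2.03 Å long (0.78).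

How high is the top? The calculation finds an 86.3 kcal/mol barrier in electronic energy above the minimum at the reactant end of the path at B3LYP-D3(BJ)/def2-SVP in the gas phase. On the same geometries we also have a 96.1 kcal/mol barrier in electronic energy above the minimum at the reactant end of the path at ωB97M-V/def2-TZVP//B3LYP-D3(BJ)/def2-SVP in the gas phase. On the height, then, the blind forecast of 42.0 kcal/mol for the barrier in electronic energy above the minimum at the reactant end of the path at B3LYP-D3(BJ)/def2-SVP in the gas phase came out 44.3 kcal/mol too low.

Where does that top lie among the bond changes? In the calculation, the transition state lies at 50% of the stretch of the path in which the bonds change. As to its character, the blind forecast that the transition state would be central does not hold: judged by how far the bond changes have come, the transition state is late.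

Do the bonds change one after the other? At the saddle point itself, C2-H9 is further along than C4-C1 at the transition state. Concerning the sequence over the whole path, the blind forecast that C4-C1 would change before C2-H9 along the path has the numbers leaning against it: they put C2-H9 ahead, though not by enough on every measure for a firm call.

How many stages are there? The forecast that the path would run in one stage holds: the path has a single stage.

What remains is the product end, where we look at how separate the three fragments have become and at the energy that still stands there: 99% into the stretch of the path in which the bonds change, the electronic energy at B3LYP-D3(BJ)/def2-SVP in the gas phase stands at 54.5 kcal/mol above the minimum at the reactant end of the path; C2-H9 is 1.08 Å long (bond order 0.89), O9-H9 is 1.81 Å long (0.04), C4-C1 is 2.37 Å long (0.08), C3-C2 is 2.59 Å long (0.03).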